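`CC(C)(C)O/[CH:7]=[CH:5]/[CH2:3][B:6](Cl)Cl>>CC(C)(C)O[C@H:7]([CH:5]=[CH2:3])[B:6](Cl)Cl`

`N#CC/[CH:7]=[CH:5]/[CH2:3][B:6](Cl)Cl>>N#CC[C@H:7]([CH:5]=[CH2:3])[B:6](Cl)Cl`

The two reactions drawn here belong to one class: read from left to right, each is a 1,3-borotropic shift of an allylboron compound.

Both reactions share one reacting frame: a chain of three carbons, C3, C5 and C7, with a double bond between C5 and C7 and a boron atom, B6, on the methylene carbon C3. B6 carries two chlorine atoms, which stay on it from reactant to product. In both reactions, in one step as drawn, the B6-C7 bond forms and the B6-C3 bond breaks. C3-C5 rises to a double bond, and C5-C7 drops to a single bond. The one group that is changed stands on C7, directly on the atom that gains the bond to boron. In the tert-butoxy member, C7 carries an oxygen atom bonded to a tert-butyl group. In the cyanomethyl member, C7 carries a methylene carbon bonded to a cyano group. Each product has the dichloroboron unit on C7 and a terminal double bond between C5 and C3. C7 there bears four different substituents: boron, hydrogen, the changed group and the vinyl unit.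

Both kinds of energy are computed on one set of geometries, optimised at B3LYP-D3(BJ)/def2-SVP, with the harmonic frequencies from there; at 1.0 kcal/mol or less a gap counts as too close to call; the barriers are given at B3LYP-D3(BJ)/def2-SVP, in the gas phase, all of them; a barrier means, for both members, the height above the reactant at its lowest located minimum; for the free energies every molecule counts as an ideal gas at 1 atm and 298.15 K.

For the tert-butoxy member the barrier in electronic energy is 26.9 kcal/mol, for the cyanomethyl member it is 24.7 kcal/mol; between the two lies a gap of 2.2 kcal/mol, the cyanomethyl member being the lower.

The tert-butoxy member comes to a barrier of 28.8 kcal/mol in free energy, the cyanomethyl member to one of 26.9 kcal/mol; the gap is 1.9 kcal/mol, and the lower barrier is the cyanomethyl member's.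

The tert-butoxy member's barrier moves by +1.9 kcal/mol from electronic energy to free energy, the cyanomethyl member's by +2.2 kcal/mol: the gap (the cyanomethyl member's barrier less the tert-butoxy member's) goes from -2.2 kcal/mol to -1.9 kcal/mol and so moves by 0.3 kcal/mol.

Taking the counted pairs of the class together, 130 pairs of 95 reactions, 2.2 kcal/mol is the median size of a barrier's move and 0.5 kcal/mol that of a gap's; eight of ten gaps move by 0.9 kcal/mol or less; where the gap is called in electronic energy, in 88 pairs, the order holds in free energy in 82, turns in none and is too close to call in 6; the count takes in this pair too.

If a further pair of this class is in question, the estimate of the gap in free energy is the gap in electronic energy, to within 0.9 kcal/mol in eight cases of ten; against a gap's 0.5 kcal/mol, a barrier's own median move is 2.2 kcal/mol: twice as much or more; how true the harmonic treatment is lies outside these numbers.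

For this pair the gap's move is 0.3 kcal/mol: within the 0.9 kcal/mol that covers eight cases of ten; the cyanomethyl member has the lower barrier in electronic energy and in free energy alike: the order holds.

How often such an estimate holds was counted on some computed cases of the class; for further cases it may hold less often.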